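Which groups stand at the reacting atoms in `C[C:8](C)=[N+:3]=[N-:1].C[C:6]#[C:5]C1OCCO1>>C[C:8]1(C)[N:3]=[N:1][C:6](C)=[C:5]1C1OCCO1`? In the diazo compound, C8 carries two methyl groups and is double-bonded to N3, which bears the formal positive charge. N1, at the end of the chain, bears the formal negative charge and no substituent. The alkyne has two different ends: C6 carries a methyl group, and C5 carries a dioxolane ring, attached through the ring carbon that stands between its two oxygens.

As drawn, from left to right, this step is a 1,3-dipolar cycloaddition of a diazo compound to an alkyne.

Which bonds change? Two bonds form: C8-C5 and N1-C6. C8-N3 drops to a single bond, and the triple bond C5-C6 drops to a double bond.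

What is new in the product? A ring closes through C8, N3, N1, C6 and C5, and the formal charges on N3 and N1 are gone. C8 now bears its two methyl groups, N3 and C5, while C5 and C6 are the double-bonded ring carbons.

On geometries from B3LYP-D3(BJ)/def2-SVP throughout: electronic energies in the gas phase, with barriers from the complex of the two partners. Between M06-2X/def2-TZVP and ωB97M-V/def2-TZVP this step's barrier moves by -1.3 kcal/mol: from 18.1 kcal/mol to 16.8 kcal/mol. The moves of 54 steps computed alike in its class have the median -1.5 kcal/mol; eight of ten moves range from -2.1 kcal/mol to -1.1 kcal/mol: this step lies inside that span. The ωB97M-V/def2-TZVP barrier of a next step computed alike is estimated from its M06-2X/def2-TZVP barrier by adding the class's median, and 0.6 kcal/mol is the allowance: eight of ten or more of the counted steps lay inside. With no median added, this step's two barriers, 18.1 kcal/mol and 16.8 kcal/mol, are 1.3 kcal/mol apart; the sum with the median is 16.6 kcal/mol, 0.2 kcal/mol the distance left: within the allowance. This step is not among the 54 steps counted.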